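What happens in `C[C@@H:7]1[N:2]=[N:6][CH2:8][CH:5]=[C:4]1Br>>C/[CH:7]=[C:4](/Br)[CH:5]=[CH2:8].[N:2]#[N:6]`, and how high is the barrier?

Start with what the drawing gives you. The ring has six atoms, in turn C7, N2, N6, C8, C5 and C4. C7 carries a methyl group and one hydrogen, and it is a stereocentre. Its neighbour C4 carries the bromine and no hydrogen. C5 carries one hydrogen, and C8 is a ring methylene with two hydrogens. N2 and N6 carry no groups at all; they are joined to each other by a double bond, and each has one carbon neighbour in the ring, N2 on C7 and N6 on C8. So the nitrogen pair is flanked by the methyl-bearing carbon on one side and the plain methylene on the other, and the bromine stands one atom removed from N2.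

Now read the right-hand side of the arrow. It holds two molecules: a nitrogen molecule made of N6 and N2 alone, and an open chain of five carbons with the bromine still on C4. Both ring bonds from carbon to nitrogen have to go, so C7-N2 breaks and C8-N6 breaks. No new pair of atoms is joined in this step; every other change is a change of bond order. N6-N2 becomes a triple bond. C7-C4 rises to a double bond, and so does C5-C8, while C4-C5 drops to a single bond. The chain is therefore a diene with the bromine on the inner carbon C4 and the methyl group on its end carbon C7, and C8 is the methylene end. C7 keeps its methyl group and its hydrogen, and as drawn it is a stereocentre no longer.

That leaves the height of the barrier on the way from the ring to these two molecules.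

Energies are electronic, at B3LYP-D3(BJ)/def2-SVP; the barrier is counted from the minimum at the reactant end of the path; each number in a solvent rests on single points at the gas-phase geometries and is set against the gas phase; 0.5 kcal/mol or less counts as about the same.

The step has, in the calculation, a barrier of 13.0 kcal/mol in the gas phase.

Acetonitrile raises the barrier by 1.8 kcal/mol in the conductor-like model and raises it by 2.5 kcal/mol in SMD.

Toluene raises the barrier by 1.0 kcal/mol in the conductor-like model and raises it by 1.4 kcal/mol in SMD.

Acetonitrile leaves the barrier 0.8 kcal/mol above where toluene leaves it, both in the conductor-like model.

By charge is meant the IAO charge.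

The labelled atoms are C7, N2, N6, C8, C5 and C4 of the ring as drawn, where C7-N2 and C8-N6 break, C7-C4 and C5-C8 rise to double bonds, N6-N2 becomes a triple bond and C4-C5 drops to a single bond.

Signs aside, the labelled atoms bear about as much charge at the transition state as at the reactant end of the path.

Take 100 steps computed alike whose labelled atoms bear about as much charge, signs aside, at the transition state: acetonitrile in the conductor-like model lowers the barrier in 51 of them, leaves it about the same in 33 and raises it in 16; this step is among the 16 with the higher barrier; in SMD acetonitrile raises this step's barrier.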